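In `C[C@H:7]([C:2]#N)[C:4](=O)[NH2:9]` the carbon C7 carries four different things: a methyl group, a hydrogen, the cyano carbon C2 and the carbonyl carbon C4 of a primary amide. The amide nitrogen N9 is bonded to C4 and stands two bonds away from C7, three from C2. The products are `C[CH:7]=[C:4]=O` and `N#[C:2][NH2:9]`, and a comparison of the drawn structures tells which bonds are involved. The cyano group leaves its carbon: C7-C2 breaks. The amino group leaves the carbonyl carbon: C4-N9 breaks. The two departing groups are joined to each other, and N9-C2 forms. What remains of the carbon chain closes up, and C7-C4 rises to a double bond next to the carbonyl oxygen. The whole step reads `C[C@H:7]([C:2]#N)[C:4](=O)[NH2:9]>>C[CH:7]=[C:4]=O.N#[C:2][NH2:9]`. At the saddle point the reacting atoms C7, C2, N9 and C4 form a ring of four atoms.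

Saddle point and the minima on both sides were optimised at B3LYP-D3(BJ)/def2-SVP in the gas phase; each further level enters as a single-point energy on those structures. Two questions are then open. How high is the barrier of an exchange that breaks two bonds across a ring of four? And how does that number depend on the level at which it is evaluated? On conventions: unless something else is named, an energy here is an electronic energy at B3LYP-D3(BJ)/def2-SVP in the gas phase, and a barrier is counted from the minimum at the reactant end of the path.

The shifts come before the absolute values. With the dispersion term left out, in electronic energy in the gas phase, the change from B3LYP-D3(BJ)/def2-SVP to B3LYP/def2-SVP//B3LYP-D3(BJ)/def2-SVP moves the barrier, counted from the minimum at the reactant end of the path, by 0.1 kcal/mol, which counts as about the same. For the next level in the series, in electronic energy in the gas phase, the change from B3LYP-D3(BJ)/def2-SVP to M06-2X/def2-TZVP//B3LYP-D3(BJ)/def2-SVP raises the barrier, counted from the minimum at the reactant end of the path, by 4.3 kcal/mol. For the remaining one, in electronic energy in the gas phase, the change from B3LYP-D3(BJ)/def2-SVP to ωB97M-V/def2-TZVP//B3LYP-D3(BJ)/def2-SVP raises the barrier, counted from the minimum at the reactant end of the path, by 3.5 kcal/mol.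

As to the barriers themselves, with the saddle point and the minima on both sides kept as optimised at B3LYP-D3(BJ)/def2-SVP, the barrier in electronic energy above the minimum at the reactant end of the path in the gas phase comes to 88.0 kcal/mol at B3LYP-D3(BJ)/def2-SVP, 88.1 kcal/mol at B3LYP/def2-SVP, 92.3 kcal/mol at M06-2X/def2-TZVP and 91.5 kcal/mol at ωB97M-V/def2-TZVP.

The energy balance between the two ends of the path is a separate matter. The geometry's own level yields a 41.0 kcal/mol reaction energy in electronic energy between the minima at the two ends of the path at B3LYP-D3(BJ)/def2-SVP in the gas phase. The single points give a 39.4 kcal/mol reaction energy in electronic energy between the minima at the two ends of the path at B3LYP/def2-SVP//B3LYP-D3(BJ)/def2-SVP in the gas phase, then a 41.0 kcal/mol reaction energy in electronic energy between the minima at the two ends of the path at M06-2X/def2-TZVP//B3LYP-D3(BJ)/def2-SVP in the gas phase, and finally a 42.1 kcal/mol reaction energy in electronic energy between the minima at the two ends of the path at ωB97M-V/def2-TZVP//B3LYP-D3(BJ)/def2-SVP in the gas phase.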